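In `C[CH:1](C)[CH:8](O)[OH:7]` the carbon C8 bears two hydroxyl groups and the hydrogen H8, and one of those hydroxyl groups is O7 with its hydrogen H7. The neighbouring carbon C1 bears two methyl groups and the hydrogen H1. The reaction as drawn is `C[CH:1](C)[CH:8](O)[OH:7]>>C[CH:1](C)[C:8](O)=[O:7].[H][H]`. Reading the two sides, H7-H1 and C1-H8 form, while C1-H1, C8-H8 and O7-H7 break, and C8-O7 gains double-bond character. On the right, C8 keeps its other hydroxyl group and C1 keeps its two methyl groups, now with the former H8 in the place of H1. H7 and H1 leave as a molecule of hydrogen.

The forecaster reasoned that bringing H7 and H1 together would be very costly. It reasoned that the methyl groups on C1 and the second hydroxyl group on C8 would relieve little of that cost. The forecaster expected a barrier well above those of ordinary pericyclic steps. The forecaster expected O7-H7 and C1-H1 to loosen first and H7-H1 to form ahead of the shift of H8. The forecaster reasoned that C1 could not accept H8 until H1 had departed. The forecaster pictured the transfer of H8 as a distinct later stage behind the saddle point. The forecaster expected a late transition state, since the reorganisation at C8 and O7 would be completed only with the arrival of H8.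

For the numbers along the path, barriers are counted from the minimum at the reactant end of the path; unless something else is named they are given in electronic energy, in the gas phase, at B3LYP-D3(BJ)/def2-SVP. Throughout, bond orders are Wiberg bond orders in the IAO basis. Look at H7 and H1 and at H8 on C8: at 5% of the stretch of the path in which the bonds change the electronic energy at B3LYP-D3(BJ)/def2-SVP in the gas phase is 39.9 kcal/mol above the minimum at the reactant end of the path, with H7-H1 at 1.38 Å (bond order 0.08), C1-H8 at 2.03 Å (0.00), C1-H1 at 1.46 Å (0.79), C8-H8 at 1.12 Å (0.88), O7-H7 at 1.03 Å (0.77).

Where does the transition state lie? The transition state lies at 42% of the stretch of the path in which the bonds change. The climb to the transition state comes out as a 93.1 kcal/mol barrier in electronic energy above the minimum at the reactant end of the path at ωB97M-V/def2-TZVP//B3LYP-D3(BJ)/def2-SVP in the gas phase. For the path itself the calculation finds an 86.6 kcal/mol barrier in electronic energy above the minimum at the reactant end of the path at B3LYP-D3(BJ)/def2-SVP in the gas phase. The blind forecast of 95.0 kcal/mol for the barrier in electronic energy above the minimum at the reactant end of the path at B3LYP-D3(BJ)/def2-SVP in the gas phase came out 8.4 kcal/mol too high.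

How far have the bond changes come at the transition state? The blind forecast that the transition state would be late does not hold: judged by how far the bond changes have come at the transition state, 56% on average (under 40% early, over 60% late), the transition state is central; the per cent of the stretch says where it lies on the way, which is another measure.

Do the bonds change together or one after the other? H7-H1 is half changed at 27% of the stretch of the path in which the bonds change, and C8-H8 is half changed at 65% of that stretch. The blind forecast that H7-H1 would change before C8-H8 along the path holds: along the path C8-H8 lags behind H7-H1. As for the form of the path, the forecast that the path would run in two stages does not hold: the path has a single stage.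

Between C8 and C1 the atom to look at is H8: at 49% of the stretch of the path in which the bonds change the electronic energy at B3LYP-D3(BJ)/def2-SVP in the gas phase is 85.8 kcal/mol above the minimum at the reactant end of the path, with H7-H1 at 0.81 Å (bond order 0.81), C1-H8 at 1.74 Å (0.24), C1-H1 at 2.08 Å (0.11), C8-H8 at 1.20 Å (0.63), O7-H7 at 1.70 Å (0.14). The point at 49% of that stretch is not the path's end: its energy stands 81.9 kcal/mol above the minimum at the product end of the path. Overall the path has a 3.9 kcal/mol reaction energy in electronic energy between the minima at the two ends of the path at B3LYP-D3(BJ)/def2-SVP in the gas phase.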